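Which bonds have to be made and broken to get from one side to the other of `FC(F)C[C:5](CC(F)F)=[O+:3][O-:9]>>FC(F)C[C:5]1(CC(F)F)[O:9][O:3]1`?

The step drawn here, read from left to right, is a closure of a carbonyl oxide to a dioxirane.

C5-O9 is the bond to be made. C5-O3 drops to a single bond, and the second bond of that double bond is the one to be broken. Now look at each side in turn. The left-hand molecule, `[O-:9][O+:3]=[C:5](CC(F)F)CC(F)F`, is an open chain at its reacting end: C5 carries the double bond, O3 is the middle oxygen with the formal positive charge, and O9 is the terminal oxygen with the formal negative charge. The two charges cancel, and the molecule is neutral overall. The right-hand molecule, `FC(F)C[C:5]1(CC(F)F)[O:9][O:3]1`, is a three-membered ring of one carbon and two oxygens, and neither oxygen carries a formal charge. Count the bonds at each reacting atom. O9 has one bond on the left and two on the right. O3 has three bonds on the left and two on the right. C5 has three bonded neighbours on the left and four on the right. The groups on C5 are two identical difluoroethyl groups, each attached through its methylene end, with both fluorines on the outer carbon.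

Geometries, harmonic frequencies and energies are all computed at B3LYP-D3(BJ)/def2-SVP in the gas phase; in this class one molecule becomes another; the two reaction energies told here are taken between the reactant and the product, each at its lowest located minimum, as the product side's energy less the reactant side's; free energies are for ideal gases at 298.15 K, each species at 1 atm; the entropy term of a correction is minus that temperature times the change of entropy, so a loss of entropy gives it a plus sign. A correction of +1.1 kcal/mol leads from this step's reaction energy of -19.0 kcal/mol in electronic energy to -17.9 kcal/mol in free energy. The entropy term alone comes to +0.9 kcal/mol: as many molecules leave as entered, and what changes is mostly vibration; the rest of the correction, +0.2 kcal/mol, is zero-point energy and thermal enthalpy. Across all classes, over 17,607 computed steps in which one molecule becomes another (none larger than 26 non-hydrogen atoms), the median correction is +0.1 kcal/mol, four in five from -1.6 kcal/mol to +3.1 kcal/mol; so the rule by the count of molecules reads, for a step of no known class: its electronic reaction energy unchanged, with 3.0 kcal/mol as the margin. Within the class, over 32 counted steps, the correction has its median at +1.1 kcal/mol; +0.3 kcal/mol to +1.6 kcal/mol holds four of five; this step lies inside that range. For a further step of the class: add 1.1 kcal/mol to its electronic reaction energy to obtain the one in free energy; margin 0.8 kcal/mol, and at least four in five of the counted corrections lie that near the median; the two margins come from how far the corrections scatter; the error of the level itself is in neither; this class's margin exceeds half of its median correction (0.8 kcal/mol against 1.1 kcal/mol): four in five counted steps are corrected the same way, by anything from +0.3 kcal/mol to +1.6 kcal/mol, so the class's rule gives the sign rather than the amount. This step by the count of molecules: -19.0 kcal/mol unchanged, against -17.9 kcal/mol from the calculation, a gap of 1.1 kcal/mol, inside the count's margin of 3.0 kcal/mol. With the class's median, -19.0 kcal/mol plus 1.1 kcal/mol, the estimate for this step, -17.9 kcal/mol, meets the computed value to the tenth; here the class's rule comes nearer.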